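`[CH2:6]=[S+:8][O-:9].Fc1c(F)c(F)c([C:2]#[CH:7])c(F)c1F>>Fc1c(F)c(F)c([C:2]2=[CH:7][O:9][S:8][CH2:6]2)c(F)c1F`

`[CH2:6]=[S+:8][O-:9].FC(F)(F)[C:2]#[CH:7]>>FC(F)(F)[C:2]1=[CH:7][O:9][S:8][CH2:6]1`

As drawn, from left to right, either reaction is a 1,3-dipolar cycloaddition of a sulfine (a thiocarbonyl oxide) to an alkyne.

The single change between the two structures is the group on C2: the pentafluorophenyl member carries a pentafluorophenyl ring there, and the trifluoromethyl member carries a trifluoromethyl group. In the pentafluorophenyl member, that group is a benzene ring with fluorine on all five free positions, joined to C2 through a ring carbon. In the trifluoromethyl member, it is a carbon bearing three fluorines. The sulfine is the same molecule in both reactions: a chain of three heavy atoms in which the methylene carbon C6 is double-bonded to S8, and S8 is singly bonded to O9. S8 carries a formal positive charge and O9 a formal negative one. The other partner is a terminal alkyne with a triple bond between C2 and C7, and C7 carries a hydrogen. Two bonds form: C6-C2 closes at the carbon end of the sulfine and O9-C7 at its oxygen end. No bond is drawn as breaking outright. C6-S8 drops to a single bond, and C2-C7 drops to a double bond. The varied group sits directly on C2, an atom that gains a bond. Each product is a neutral five-membered ring running C2, C7, O9, S8, C6 and back to C2, with the double bond inside the ring.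

No structure is optimised anew for either level: the geometries are those of B3LYP-D3(BJ)/def2-SVP; the kind of energy and the medium stay the same throughout: electronic energy, in the gas phase; two barriers that lie 1.0 kcal/mol or less apart count as too close to call; either member's barrier starts from the separated molecules.

At B3LYP-D3(BJ)/def2-SVP the barrier is 12.1 kcal/mol for the pentafluorophenyl member and 7.9 kcal/mol for the trifluoromethyl member: the trifluoromethyl member has the lower barrier, by 4.2 kcal/mol.

At ωB97M-V/def2-TZVP the calculation gives 22.7 kcal/mol for the pentafluorophenyl member and 17.8 kcal/mol for the trifluoromethyl member; between the two lies a gap of 4.9 kcal/mol, the trifluoromethyl member being the lower.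

Set against B3LYP-D3(BJ)/def2-SVP, ωB97M-V/def2-TZVP moves the pentafluorophenyl member's barrier by +10.6 kcal/mol and the trifluoromethyl member's by +9.9 kcal/mol: the gap (the trifluoromethyl member's barrier less the pentafluorophenyl member's) goes from -4.2 kcal/mol to -4.9 kcal/mol and so moves by 0.7 kcal/mol.

Across 562 counted pairs of 457 reactions in this class, by size, the median move is 10.3 kcal/mol for a barrier and 0.5 kcal/mol for a gap, and eight gaps of ten move by 1.1 kcal/mol or less; counted over the 276 pairs whose gap is called at B3LYP-D3(BJ)/def2-SVP: the same order at ωB97M-V/def2-TZVP in 214, the other order in none, too close to call in 62; this pair is one of those counted.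

Turning to a further pair of the class, carry the gap over from B3LYP-D3(BJ)/def2-SVP to ωB97M-V/def2-TZVP unchanged and allow 1.1 kcal/mol, which covers eight cases of ten; a single barrier is another matter: its median move, 10.3 kcal/mol, is at least twice the gap's, 0.5 kcal/mol; these numbers leave aside how near either level comes to the truth.

With 0.7 kcal/mol, the move of this pair's gap lies within the allowance of 1.1 kcal/mol; the order of the two holds, with the trifluoromethyl member the lower at B3LYP-D3(BJ)/def2-SVP as at ωB97M-V/def2-TZVP.

How often such an estimate holds was counted on some computed cases of the class; for further cases it may hold less often.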